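Look at the two reactants and find the one thing that differs: `O=[C:5]1[CH2:6][CH:7]=[CH:8][C@H:9](C2CCCC2)[O:4]1` carries a cyclopentyl group on C9, and `COC[C@@H]1C=CCC(=O)O1` carries a methoxymethyl group in that same place. Everything else in the two molecules is identical. Both are built on one six-membered ring.

Read that ring round with me, starting from O4. You pass C5 with its carbonyl oxygen, then the methylene C6, then C7 and C8 joined by the double bond, then C9, which closes back to O4. Now take the step, written here for the cyclopentyl member: `O=[C:5]1[CH2:6][CH:7]=[CH:8][C@H:9](C2CCCC2)[O:4]1>>O=[C:5]=[O:4].C1CCC(/[CH:9]=[CH:8]\[CH:7]=[CH2:6])C1`. What has to happen? Two bonds break, C6-C5 and C9-O4. The ring opens into two molecules. C6-C7 and C8-C9 rise to double bonds, C7-C8 drops to a single bond, and O4-C5 rises to a double bond.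

Where does the change sit, then? The group stands directly on C9, an atom that loses a bond. That leaves you with some open questions. Does the barrier respond to the new group, and in which direction? What happens at the transition state, on the changed atom and on the bonds?

Start with the energy. What follows is electronic energy at ωB97M-V/def2-TZVP on geometries from B3LYP-D3(BJ)/def2-SVP in the gas phase wherever nothing else is named, with each barrier counted from the reactant at its lowest located minimum. In the calculation, going from the cyclopentyl member to the methoxymethyl member raises the barrier in electronic energy above the reactant at its lowest located minimum at ωB97M-V/def2-TZVP//B3LYP-D3(BJ)/def2-SVP in the gas phase by 2.6 kcal/mol, from 49.7 kcal/mol to 52.3 kcal/mol.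

Now look at each transition state and make up your own mind about them. By bond order is meant the Wiberg bond order in the IAO basis, by charge the IAO charge, at B3LYP-D3(BJ)/def2-SVP. The group sits on C9, and the bond to ask about is C9-O4. How does it compare with C6-C5, the other breaking bond, in each member? At the transition state of the cyclopentyl member, C9-O4 is further along than C6-C5, and at the transition state of the methoxymethyl member, C6-C5 is less advanced than C9-O4. Where does the saddle point stand on the path? The transition state is central in both members.

What about the shares of bond change, and the charges around the ring? The two members are about the same in the share of its change in bond order that C6-C5 has made, the share of its change in bond order that C9-O4 has made, the charge on C6, the charge on O4 and the charge on C5, all at the transition state. One atom remains, the one that carries the group. What charge do you find on it? The charge on C9 at the transition state of the methoxymethyl member, 0.04 e, is more negative than that at the transition state of the cyclopentyl member, 0.07 e.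

And where does the step end? Each member finishes as `O=C=O` and a diene, and the calculation compares the two ends like this: the reaction energy in electronic energy between the separate, relaxed molecules of the two sides at ωB97M-V/def2-TZVP//B3LYP-D3(BJ)/def2-SVP in the gas phase for the cyclopentyl member, 4.9 kcal/mol, and that for the methoxymethyl member, 5.6 kcal/mol, are about the same.

One more comparison of barriers closes the case, and you can set it beside the one you met at the start. The barrier in electronic energy above the reactant at its lowest located minimum at B3LYP-D3(BJ)/def2-SVP in the gas phase for the methoxymethyl member, 45.7 kcal/mol, is higher than that for the cyclopentyl member, 43.4 kcal/mol.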